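`C[S@@:5]([CH2:6][C:4](c1ccccc1Cl)=[CH2:3])=[O:9]`

Both reactions run on the same frame. A methyl group and O9 sit on S5, S5 is joined to the methylene C6, C6 is joined to C4, and C4 carries the terminal methylene C3. Drawn for the 2-chlorophenyl member, the step is `C[S@@:5]([CH2:6][C:4](c1ccccc1Cl)=[CH2:3])=[O:9]>>C[S:5][O:9][CH2:3][C:4](c1ccccc1Cl)=[CH2:6]`, and the substrate with the other group is `[CH2:3]=[C:4](CC(=O)OC)[CH2:6][S@@:5](C)=[O:9]`. The C3-O9 bond forms and the C6-S5 bond breaks in the same step. C4-C6 rises to a double bond, C3-C4 drops to a single bond, and S5-O9 drops to a single bond. The reacting atoms form a ring of five atoms at the transition state.

One thing differs: the group on C4, which is 2-chlorophenyl in one member and (methoxycarbonyl)methyl in the other. That group stands next to both ends of the change, with C3 on one side, where the new bond forms, and C6 on the other, where the old one breaks. A chemist holding these two substrates has some plain questions. How high is the barrier for each group? How long are the forming and breaking bonds at each transition state? How far has each bond come? And where does the step end?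

Start with the energies. What follows is electronic energy at ωB97M-V/def2-TZVP on geometries from B3LYP-D3(BJ)/def2-SVP in the gas phase wherever nothing else is named, with each barrier counted from the reactant at its lowest located minimum. In the calculation, from the (methoxycarbonyl)methyl member to the 2-chlorophenyl member the barrier in electronic energy above the reactant at its lowest located minimum at ωB97M-V/def2-TZVP//B3LYP-D3(BJ)/def2-SVP in the gas phase goes down by 4.1 kcal/mol, from 29.9 kcal/mol to 25.8 kcal/mol.

Now the transition states, bond by bond. The new bond at C3 is the one to look at next. The optimised structures have a C3-O9 distance of 2.07 Å at the transition state of the (methoxycarbonyl)methyl member and a C3-O9 distance of 2.04 Å at the transition state of the 2-chlorophenyl member. What about the bond that breaks on the other side of C4? Here the structures show a C6-S5 distance of 2.51 Å at the transition state of the (methoxycarbonyl)methyl member and a C6-S5 distance of 2.48 Å at the transition state of the 2-chlorophenyl member.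

Lengths alone leave open how far each bond has travelled from where it started, and that question takes bond orders. Here by bond order is meant the Wiberg bond order in the IAO basis, at B3LYP-D3(BJ)/def2-SVP. On that measure, C6-S5 is further along than C3-O9 at the transition state of the (methoxycarbonyl)methyl member. Across the pair, the two members are about the same in the share of its change in bond order that C3-O9 has made and the share of its change in bond order that C6-S5 has made, all at the transition state. As for the place of the saddle point on the path, the transition state is central in both members.

Where does each reaction end up? The reaction energy in electronic energy between the separate, relaxed molecules of the two sides at ωB97M-V/def2-TZVP//B3LYP-D3(BJ)/def2-SVP in the gas phase for the (methoxycarbonyl)methyl member, 2.1 kcal/mol, is higher than that for the 2-chlorophenyl member, 0.9 kcal/mol. The same pair has a second set of barriers: the barrier in electronic energy above the reactant at its lowest located minimum at B3LYP-D3(BJ)/def2-SVP in the gas phase for the 2-chlorophenyl member, 13.1 kcal/mol, is lower than that for the (methoxycarbonyl)methyl member, 15.8 kcal/mol.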